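`CC[CH:4]=[N+:5]=[N-:7].COC[C:8]#[CH:2]>>CC[C@H:4]1[N:5]=[N:7][CH:2]=[C:8]1COC`

`CC[CH:4]=[N+:5]=[N-:7].CCO[C:8]#[CH:2]>>CCO[C:8]1=[CH:2][N:7]=[N:5][C@H:4]1CC`

The pair shown is made of two reactions of a single class: each time, from left to right as drawn, a 1,3-dipolar cycloaddition of a diazo compound to an alkyne.

One change separates the two reactions: the group on C8 is methoxymethyl in the methoxymethyl member and ethoxy in the ethoxy member. Left-hand side, both members: two separate molecules, a diazo compound and an alkyne. In the diazo compound, C4 carries an ethyl group and one hydrogen and is double-bonded to N5, which is double-bonded to N7, with a formal plus on N5 and a formal minus on N7. The alkyne has the triple bond C8-C2, with hydrogen on C2. Right-hand side: one molecule with a ring of five atoms, C4, N5, N7, C2 and C8. The new bonds are C4-C8 and N7-C2, the same in both members. No bond is gone outright: C4-N5 drops to a single bond, C8-C2 is triple on the left and double on the right, and the formal charges are gone. The changed group stands on C8 on both sides, so it sits on an atom whose bonds change. In the ethoxy member, its oxygen is bonded directly to C8. In the methoxymethyl member, a methylene carbon is bonded to C8 and the oxygen is bonded to that methylene.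

The four numbers rest on the structures optimised at B3LYP-D3(BJ)/def2-SVP; either member's reaction energy is a difference between the separate, relaxed molecules of the two sides: right-hand side less left-hand side; gas phase and electronic energy are common to the four reaction energies; lower means further towards the negative; at 1.0 kcal/mol or less apart, two reaction energies are too close to call.

The methoxymethyl member has a reaction energy of -58.5 kcal/mol at B3LYP-D3(BJ)/def2-SVP, the ethoxy member one of -66.3 kcal/mol; the difference comes to 7.8 kcal/mol, and the lower value belongs to the ethoxy member.

The methoxymethyl member's reaction energy at B3LYP-D3(BJ)/def2-TZVP amounts to -52.6 kcal/mol, the ethoxy member's to -61.0 kcal/mol; the two differ by 8.4 kcal/mol, with the ethoxy member the lower.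

Subtracting the methoxymethyl member's reaction energy from the ethoxy member's gives the energy of a formal exchange: the ethoxy member's reaction forwards, the methoxymethyl member's backwards.

Putting B3LYP-D3(BJ)/def2-TZVP in place of B3LYP-D3(BJ)/def2-SVP shifts the methoxymethyl member's reaction energy by +5.9 kcal/mol and the ethoxy member's by +5.3 kcal/mol; that takes the difference from -7.8 kcal/mol to -8.4 kcal/mol: a change of 0.6 kcal/mol.

The count for this class covers 566 pairs built from 491 reactions: a reaction energy shifts by 5.3 kcal/mol in the median, a difference by 0.6 kcal/mol (sizes only); eight in ten differences change by 1.2 kcal/mol at most; for the 448 pairs that can be ranked at B3LYP-D3(BJ)/def2-SVP, the ranking at B3LYP-D3(BJ)/def2-TZVP is the same in 390, reversed in 3 and too close to call in 55; this pair was itself counted for the class.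

Given a further pair from this class, carry the difference at B3LYP-D3(BJ)/def2-SVP over unchanged; eight times out of ten the difference at B3LYP-D3(BJ)/def2-TZVP lies within 1.2 kcal/mol of that; the ranking is kept in 390 of 448 ranked pairs; for a single reaction energy the median shift is 5.3 kcal/mol: at least twice a difference's 0.6 kcal/mol; what is measured is the change of level, not the error of either level.

In this pair the difference changes by 0.6 kcal/mol, within the rule's 1.2 kcal/mol; the ranking is the same both times: the ethoxy member lies lower at B3LYP-D3(BJ)/def2-SVP and at B3LYP-D3(BJ)/def2-TZVP.

How often such an estimate holds was counted on some computed cases of the class; for further cases it may hold less often.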